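Two substituents define this case, and both can be read off the reaction as drawn, `Fc1cc(F)cc([C:6]#[N+:4][S-:5])c1.CC(C)(C)[C:7]#[CH:3]>>CC(C)(C)[c:7]1[s:5][n:4][c:6](-c2cc(F)cc(F)c2)[cH:3]1`. A phenyl ring with two fluorine atoms stands on C6 of `Fc1cc(F)cc([C:6]#[N+:4][S-:5])c1`, and a tert-butyl group stands on C7 of `[CH:3]#[C:7]C(C)(C)C`. C3, next to C7, carries one hydrogen. The reacting atoms of the first structure run in a chain from C6 through N4 to S5, with a formal positive charge on N4 and a formal negative charge on S5. C6 and S5 are the two ends of this chain, and C3 and C7 are the two carbons of the alkyne. In the drawn product C6 is joined to C3 and S5 is joined to C7, so two bonds form, C6-C3 and S5-C7. Both C6-N4 and C3-C7 are triple bonds as drawn in the reactants, and both lie in the ring of the drawn product. That product holds a five-membered ring with sulfur and nitrogen as neighbours. The two substituents stand on the ring carbons that flank C3, which keeps its hydrogen. Sulfur lies beside the carbon with the tert-butyl group, and nitrogen beside the carbon with the difluorophenyl ring.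

As drawn, from left to right, this step is a 1,3-dipolar cycloaddition of a nitrile sulfide to an alkyne.

The drawing leaves the energy of the step open, and the place of its transition state as well. For what comes, energies are given in electronic energy at B3LYP-D3(BJ)/def2-SVP in the gas phase, unless something else is named, and a barrier is counted from the complex of the two partners. The bond orders are of Wiberg's kind, in the IAO basis and the charges are IAO charges. Along the path, the atoms to look at are the two pairs that must bond, C6 with C3 and S5 with C7. In the calculation, at 1% of the stretch of the path in which the bonds change the electronic energy at B3LYP-D3(BJ)/def2-SVP in the gas phase is 10.7 kcal/mol above the complex of the two partners, with C6-C3 at 2.56 Å (bond order 0.07), S5-C7 at 3.12 Å (0.06).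

Where does the transition state lie? The transition state comes at 19% of the stretch of the path in which the bonds change. Judged by how far the bond changes have come, the transition state is early. How high is the barrier at that saddle point? The calculation finds a barrier in electronic energy above the complex of the two partners at B3LYP-D3(BJ)/def2-SVP in the gas phase that comes to 13.8 kcal/mol. Beside it stands a barrier in electronic energy above the complex of the two partners at ωB97M-V/def2-TZVP//B3LYP-D3(BJ)/def2-SVP in the gas phase that comes to 16.6 kcal/mol.

The path runs in one stage. The bonds to read again are C6-C3 and S5-C7. At 75% of the stretch of the path in which the bonds change the electronic energy at B3LYP-D3(BJ)/def2-SVP in the gas phase is 37.0 kcal/mol below the complex of the two partners, with C6-C3 at 1.51 Å (bond order 1.08), S5-C7 at 2.26 Å (0.87). At 75% of that stretch the path is not yet at its end: the energy there lies 38.1 kcal/mol above the minimum at the product end of the path. The step carries a -75.1 kcal/mol reaction energy in electronic energy between the minima at the two ends of the path at B3LYP-D3(BJ)/def2-SVP in the gas phase. This step's reaction energy is better taken from ωB97M-V/def2-TZVP, which on the same geometries gives -83.0 kcal/mol.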